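In `CCC/[C:9](=[CH:1]/[CH:7]=[N:8]/C)[O:3][C:5](C)=O>>CCC[C:9](/[CH:1]=[CH:7]\[N:8](C)[C:5](C)=O)=[O:3]`, the left side carries an acetyl group on O3, and O3 sits on C9, which also bears a propyl chain. C9 is double-bonded to C1, C1 is joined to C7, and C7 is double-bonded to N8, which bears a methyl group. The right side has the acetyl group on N8, a ketone at C9 and a double bond between C1 and C7. N8-C5 forms and O3-C5 breaks. C9-O3 rises to a double bond, and so does C7-C1. N8-C7 drops to a single bond, and C1-C9 drops to a single bond as well.

The step drawn here, read from left to right, is a 1,5-shift of an acyl group from oxygen to nitrogen.

The forecaster expected the imine nitrogen to attack C5 with its lone pair while the enol oxygen pushed electrons toward C9. It judged that nitrogen to be a moderate nucleophile and the ester carbonyl carbon to be only mildly electrophilic. The attack was expected to build up charge separation with nothing to stabilize it. The forecaster reasoned that the reacting centres were already held close and that this should spare most of the entropic cost. For the overall change, the forecaster argued that trading an enol ester and an imine for a ketone and an amide should release energy. It reasoned that the new carbonyl at C9 would be strongly favourable and that an acyl group should gain more stabilization on nitrogen than on oxygen. It pictured a push-pull array in the product, partly offset by the amide's own demand on the nitrogen lone pair.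

For all that now comes, the level is ωB97M-V/def2-TZVP//B3LYP-D3(BJ)/def2-SVP in the gas phase and the energies are given in electronic energy, unless something else is named; a barrier is counted from the reactant at its lowest located minimum. The calculation finds a barrier in electronic energy above the reactant at its lowest located minimum at ωB97M-V/def2-TZVP//B3LYP-D3(BJ)/def2-SVP in the gas phase that comes to 10.8 kcal/mol. The blind forecast of 27.0 kcal/mol for the barrier in electronic energy above the reactant at its lowest located minimum at ωB97M-V/def2-TZVP//B3LYP-D3(BJ)/def2-SVP in the gas phase came out 16.2 kcal/mol too high.

The same saddle point can be quoted in other kinds of energy. Next stands a barrier in electronic energy with zero-point energy above the reactant at its lowest located minimum at ωB97M-V/def2-TZVP//B3LYP-D3(BJ)/def2-SVP in the gas phase that comes to 11.2 kcal/mol. The enthalpy entry is a barrier in enthalpy above the reactant at its lowest located minimum at ωB97M-V/def2-TZVP//B3LYP-D3(BJ)/def2-SVP in the gas phase that comes to 10.2 kcal/mol. The free energy of activation is the difference in free energy between the transition state and the reactant. With harmonic modes, the saddle point shows a barrier in free energy (harmonic, 1 atm) above the reactant at its lowest located minimum at ωB97M-V/def2-TZVP//B3LYP-D3(BJ)/def2-SVP in the gas phase that comes to 13.8 kcal/mol. The other standard state gives a barrier in free energy (harmonic, 1 M) above the reactant at its lowest located minimum at ωB97M-V/def2-TZVP//B3LYP-D3(BJ)/def2-SVP in the gas phase that comes to 13.8 kcal/mol. Treating the low modes after Grimme yields a barrier in free energy (low modes after Grimme, 1 atm) above the reactant at its lowest located minimum at ωB97M-V/def2-TZVP//B3LYP-D3(BJ)/def2-SVP in the gas phase that comes to 12.9 kcal/mol. With that treatment, the other standard state gives a barrier in free energy (low modes after Grimme, 1 M) above the reactant at its lowest located minimum at ωB97M-V/def2-TZVP//B3LYP-D3(BJ)/def2-SVP in the gas phase that comes to 12.9 kcal/mol.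

The count can start elsewhere too. A second starting point yields a barrier in electronic energy above the minimum at the reactant end of the path at ωB97M-V/def2-TZVP//B3LYP-D3(BJ)/def2-SVP in the gas phase that comes to 8.3 kcal/mol.

The step leads to the ketone and amide of the right side. The path ends with a reaction energy of -7.2 kcal/mol in electronic energy between the minima at the two ends of the path at ωB97M-V/def2-TZVP//B3LYP-D3(BJ)/def2-SVP in the gas phase. The geometry level has a reaction energy of -7.7 kcal/mol in electronic energy between the minima at the two ends of the path at B3LYP-D3(BJ)/def2-SVP in the gas phase. The two sides show a reaction energy of -8.5 kcal/mol in electronic energy between the separate, relaxed molecules of the two sides at ωB97M-V/def2-TZVP//B3LYP-D3(BJ)/def2-SVP in the gas phase. The blind forecast of -18.0 kcal/mol for the reaction energy in electronic energy between the separate, relaxed molecules of the two sides at ωB97M-V/def2-TZVP//B3LYP-D3(BJ)/def2-SVP in the gas phase came out 9.5 kcal/mol too low.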